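`C[C:8](C)=[C:3](O)[N:4]=[C:1]=O`

Four atoms carry all the bond changes in this step: C8, C3, N4 and C1, and at the saddle point they form a ring of four atoms. The starting material is `C[C:8](C)=[C:3](O)[N:4]=[C:1]=O`. C8 bears two methyl groups and is double-bonded to C3. C3 holds the hydroxyl group and is joined to N4, the nitrogen of the isocyanate group, whose carbon is C1. In the product `C[C:8]1(C)[C:1](=O)[N:4]=[C:3]1O` the two ends of that chain have met: C8-C1 forms. Along the chain, C3-C8 drops to a single bond, C3-N4 rises to a double bond, and N4-C1 drops to a single bond. The oxygen on C1 stays double-bonded, and the hydroxyl group stays on C3.

As a bench chemist I read a quoted barrier together with the method named beside it. How high is the climb to this saddle point? How much does that number move when the same structures are handed to another level? What does the ring closure cost or give back from end to end?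

One convention comes ahead of any energy: the level is B3LYP-D3(BJ)/def2-SVP in the gas phase and the energies are given in electronic energy, unless something else is named; a barrier is counted from the minimum at the reactant end of the path. The saddle point and the minima on both sides of it were optimised at that level, and every other level is a single point on those structures.

For the climb, the calculation gives a barrier of 35.8 kcal/mol in electronic energy above the minimum at the reactant end of the path at B3LYP-D3(BJ)/def2-SVP in the gas phase. With the next level the calculation gives a barrier of 36.2 kcal/mol in electronic energy above the minimum at the reactant end of the path at B3LYP/def2-SVP//B3LYP-D3(BJ)/def2-SVP in the gas phase. Then comes a barrier of 34.6 kcal/mol in electronic energy above the minimum at the reactant end of the path at M06-2X/def2-TZVP//B3LYP-D3(BJ)/def2-SVP in the gas phase. The fourth level gives a barrier of 31.6 kcal/mol in electronic energy above the minimum at the reactant end of the path at ωB97M-V/def2-TZVP//B3LYP-D3(BJ)/def2-SVP in the gas phase.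

Now the energy from end to end. The calculation gives a reaction energy of 10.5 kcal/mol in electronic energy between the minima at the two ends of the path at B3LYP-D3(BJ)/def2-SVP in the gas phase. Next comes a reaction energy of 10.6 kcal/mol in electronic energy between the minima at the two ends of the path at B3LYP/def2-SVP//B3LYP-D3(BJ)/def2-SVP in the gas phase. After that the calculation gives a reaction energy of 7.3 kcal/mol in electronic energy between the minima at the two ends of the path at M06-2X/def2-TZVP//B3LYP-D3(BJ)/def2-SVP in the gas phase. The remaining value is a reaction energy of 3.0 kcal/mol in electronic energy between the minima at the two ends of the path at ωB97M-V/def2-TZVP//B3LYP-D3(BJ)/def2-SVP in the gas phase.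

That leaves the shifts of the climb, level by level in the same sequence. Set against B3LYP-D3(BJ)/def2-SVP, B3LYP/def2-SVP//B3LYP-D3(BJ)/def2-SVP moves the barrier, counted from the minimum at the reactant end of the path, by 0.4 kcal/mol, which counts as about the same, both in electronic energy in the gas phase. Set against B3LYP-D3(BJ)/def2-SVP, M06-2X/def2-TZVP//B3LYP-D3(BJ)/def2-SVP lowers the barrier, counted from the minimum at the reactant end of the path, by 1.2 kcal/mol, both in electronic energy in the gas phase. Set against B3LYP-D3(BJ)/def2-SVP, ωB97M-V/def2-TZVP//B3LYP-D3(BJ)/def2-SVP lowers the barrier, counted from the minimum at the reactant end of the path, by 4.2 kcal/mol, both in electronic energy in the gas phase.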